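`CC(=O)[N-:3][N+:5](C)=[CH2:6].c1coc([C:1]#[CH:8])n1`

Which of the bonds C6-C1, N3-C8, C6-N5 and C1-C8 are made or broken in `CC(=O)[N-:3][N+:5](C)=[CH2:6].c1coc([C:1]#[CH:8])n1>>CC(=O)[N:3]1[N:5](C)[CH2:6][C:1](c2ncco2)=[CH:8]1`, and what barrier does the step carry?

The step drawn here, read from left to right, is a 1,3-dipolar cycloaddition of an azomethine imine to an alkyne.

The azomethine imine `[CH2:6]=[N+:5](C)[N-:3]C(C)=O` is a neutral molecule with two formal charges. N3 carries the negative charge and an acetyl group, and N5 carries the positive charge and a methyl group. N3 and N5 are bonded to each other, and N5 is double-bonded to C6, a methylene end. The alkyne `[CH:8]#[C:1]c1ncco1` has a triple bond between C1 and C8. C1 bears an oxazole ring, attached through the ring carbon that stands between its oxygen and its nitrogen, and C8 bears one hydrogen. Two bonds form, C6-C1 and N3-C8, and none breaks outright. C6-N5 drops to a single bond, and C1-C8 drops to a double bond. The product `CC(=O)[N:3]1[CH:8]=[C:1](c2ncco2)[CH2:6][N:5]1C` carries no formal charges and has a new five-membered ring of N3, N5, C6, C1 and C8. In it N3 is bonded to N5, C8 and the acetyl carbon, and C6 is a ring methylene between N5 and C1.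

One level throughout, B3LYP-D3(BJ)/def2-SVP, geometries and harmonic frequencies included; 298.15 K, ideal gases at 1 atm each; in this class two molecules meet at the saddle point; each barrier is taken from the separated molecules. From electronic to Gibbs free energy a barrier adds three changes: zero-point energy, thermal enthalpy, and entropy times minus the temperature. For this step the calculation gives 2.5 kcal/mol in electronic energy and 16.2 kcal/mol in free energy: its correction is +13.7 kcal/mol. At the saddle point the two partners travel and tumble as one body; the free motion that is lost shows in the entropy term, +13.0 kcal/mol by itself. +13.9 kcal/mol is the median correction over 392 of the class's steps, and +12.7 kcal/mol to +15.4 kcal/mol holds four in five of them; the step told here lies inside that range. The rule to carry over: electronic barrier plus 13.9 kcal/mol gives the barrier in free energy, within 1.5 kcal/mol for at least four in five counted steps. Here: 2.5 kcal/mol plus 13.9 kcal/mol makes 16.4 kcal/mol, against 16.2 kcal/mol computed: 0.2 kcal/mol apart, inside the margin.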